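`N#Cc1ccc(-c2cc[n:7][c:9]([N:2]=[N+:1]=[N-:4])c2)cc1`

To make: N7-N4. To break: nothing in the drawing. Reaction as drawn: `N#Cc1ccc(-c2cc[n:7][c:9]([N:2]=[N+:1]=[N-:4])c2)cc1>>N#Cc1ccc(-c2cc[n:7]3[c:9](c2)[n:2][n:1][n:4]3)cc1`. The step drawn here, read from left to right, is an azide-tetrazole ring closure.

Reactant first, as a reminder to myself. It is a pyridine ring with two substituents. C9, the ring carbon next to the ring nitrogen N7, carries an azide group, a chain of three nitrogens in the order N2, N1, N4, with N2 attached to C9. The drawing puts a formal plus charge on N1 and a formal minus charge on N4, and N4 has N1 as its one neighbour. N7 has two ring neighbours and carries no substituent. The other substituent stands on the ring carbon opposite N7: a phenyl ring with a cyano group opposite its point of attachment.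

The product is an isomer of the reactant, and it is a fused bicycle. With N7-N4 in place, a five-membered ring closes through N7, C9, N2, N1 and N4: four nitrogens and one carbon. This ring shares the atoms N7 and C9 with the six-membered ring. N7 now has three ring bonds, N4 is bonded to N1 and N7, and N2 is bonded to C9 and N1. C9-N2, drawn single in the reactant, gains double-bond character in the new ring. The product's drawing carries no formal charges.

Nothing was optimised in a solvent model: the gas-phase geometries are kept, and the energy in such a model is computed on them as they are; the zero of every barrier is the reactant at its lowest located minimum; all barriers rest on electronic energies from B3LYP-D3(BJ)/def2-SVP. This step's barrier stands at 20.9 kcal/mol in the gas phase and at 20.1 kcal/mol in a conductor-like polarizable continuum model of toluene: a change of -0.8 kcal/mol. With 414 steps of this class counted, eight of ten shifts lie from -0.9 kcal/mol to -0.2 kcal/mol, around a median of -0.6 kcal/mol; this step belongs to those counted and lies within that span. For a further step that belongs to this class, the class's rule gives that step's barrier in the conductor-like model of toluene as the one in the gas phase less 0.6 kcal/mol; the margin that goes with the estimate is 0.4 kcal/mol, the span's greatest distance from the median; the margin is as wide as the shift scatters in the class and says nothing of a model's accuracy; more than half of the median shift is margin here (0.4 kcal/mol of 0.6 kcal/mol): the direction carries to a further step, the size much less so. On the present step 20.9 kcal/mol less 0.6 kcal/mol comes out at 20.3 kcal/mol; in the conductor-like model of toluene the calculation finds 20.1 kcal/mol, so that 0.2 kcal/mol lies between the two, inside the margin; with nothing taken off the gap would be 0.8 kcal/mol.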